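Which bonds change in `CO[C:3]([O:5][CH2:7][C:1](c1ccccc1)=[CH2:4])=[S:8]>>CO[C:3](=[O:5])[S:8][CH2:4][C:1](c1ccccc1)=[CH2:7]`, and what does the calculation give for the barrier of this step?

S8-C4 has to be made and O5-C7 has to be broken. The step drawn here, read from left to right, is a [3,3] rearrangement of an O-allylic thiono compound to the S-allylic thiolo compound, drawn as one step. In the reactant, C3 carries a methoxy group and is joined to S8 by a double bond and to O5 by a single bond. O5 is bonded to the methylene carbon C7, and C7 is bonded to C1. C1 bears a phenyl ring and is joined by a double bond to the methylene end C4. Between the two drawings, S8-C3 drops to a single bond and C3-O5 rises to a double bond. On the other side of the molecule, C1-C4 drops to a single bond and C7-C1 rises to a double bond. At the saddle point the six atoms S8, C3, O5, C7, C1 and C4 form a ring with a chair shape.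

As its zero a barrier has the reactant at its lowest located minimum; the level is B3LYP-D3(BJ)/def2-SVP throughout, and the kind of energy is electronic; a solvent model enters by single points alone, on the geometries optimised in the gas phase. For this step the calculation gives a barrier of 26.3 kcal/mol in the gas phase and of 23.8 kcal/mol in a conductor-like polarizable continuum model of acetonitrile; the shift with the change of medium is -2.5 kcal/mol. With 367 steps of this class counted, the barrier shifts by a median of -1.6 kcal/mol, in eight of ten steps by -2.5 kcal/mol to -0.5 kcal/mol; this step is one of the counted; it lies at the lower edge of that span. As for a further step of this class, the estimate of the barrier in the conductor-like model of acetonitrile is the value in the gas phase less 1.6 kcal/mol, in most cases within 1.1 kcal/mol, the span's greatest distance from the median; the margin is as wide as the shift scatters in the class and says nothing of a model's accuracy; the margin of this class is larger than half of its median shift (1.1 kcal/mol against 1.6 kcal/mol): in eight of ten counted steps the barrier shifts the same way, by -2.5 kcal/mol at one end and -0.5 kcal/mol at the other. Carried out on this step, the rule gives 26.3 kcal/mol less 1.6 kcal/mol, that is 24.7 kcal/mol; in the conductor-like model of acetonitrile the calculation finds 23.8 kcal/mol, so that 0.9 kcal/mol lies between the two, inside the margin; had nothing been taken off, 2.5 kcal/mol would lie between the two.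

How often such an estimate holds was counted on some computed cases of the class; for further cases it may hold less often.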